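The question: how high is the barrier of the step `n1c(c[c:6](c(c1)OCc1cccc(Cl)c1)[Cl:8])-c1nnco1.c1cccc[c:2]1[O-:9]>>o1cnnc1-c1c[c:6](c(OCc2cc(Cl)ccc2)cn1)[O:9][c:2]1ccccc1.[Cl-:8]`, and how long are C6-O9 and C6-Cl8 at its transition state?

The forecaster reasoned that the ring nitrogen mattered most, since C6 lay para to it and negative charge in the ring could rest on that nitrogen. The forecaster judged the oxadiazole ring strongly electron-withdrawing although meta to C6, and it argued that this ring should lower the barrier further. The forecaster thought the benzyloxy group beside C6 a mild deactivator through donation, with its inductive pull partly compensating. The forecaster assumed that phenoxide was a fairly weak nucleophile with delocalised charge, and that chloride was a good leaving group. The forecaster expected a stabilised adduct of the two partners in the gas phase, and it reasoned that this adduct would raise the barrier. The forecaster concluded that the height of the barrier would come from a well activated ring set against a stabilised nucleophile. At the saddle point the distance from C6 to O9 should clearly exceed a normal aryl ether bond. C6-Cl8 would stretch beyond its normal length, with the ring carbon puckering out of plane.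

The drawn structures fix the bonds in question: C6-O9 forms, C6-Cl8 breaks, and chloride stands alone among the products.

What happens here is an attack by an anion at a halogen-bearing aromatic carbon.

For the energies, counting starts at the complex of the two partners, in gas-phase electronic energy.

The origin of both geometries and energies is a neural network potential named OrbMol v2.

For the whole step, the calculation shows a -20.8 kcal/mol reaction energy between the two end minima, where the products lie together as one complex. For the climb itself it has a barrier that comes to 13.8 kcal/mol, and the blind forecast of 14.0 kcal/mol for the barrier was 0.2 kcal/mol too high. One conformer and arrangement of the partners was followed, and a lower one may exist.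

Now the geometry. GFN2-xTB provided charges and Wiberg bond orders.

Inside the phenoxide, the transition state has C2-O9 with a bond order of 1.21 in the transition structure. Turning to the oxygen and the ring carbon, the product has C6-O9 measuring 1.35 Å in the path's last minimum. The saddle point carries C6-O9 with a bond order of 0.46 at the saddle point. The same two atoms stand at a C6-O9 distance of 1.83 Å at the saddle point, and the guess of 1.87 Å for C6-O9 turned out 0.04 Å too long.

On the chlorine side, the reactant has C6-Cl8 measuring 1.72 Å at the path's start. The saddle point shows C6-Cl8 with a bond order of 0.90 at the transition state. The optimised structure there has C6-Cl8 at 1.79 Å at the saddle, and the guess of 2.00 Å for C6-Cl8 lay 0.21 Å too long. The potential was built to copy ωB97M-V/def2-TZVPD. A fit to DFT on similar steps lowered the energy of the saddle point by three tenths of a kcal/mol.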